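I read the groups first. In `COB(OC)/[CH:7]=[CH:1]/[CH:4]=[CH2:3].FC[CH:5]=[O:6]>>COB(OC)[C@H:7]1[CH:1]=[CH:4][CH2:3][O:6][C@H:5]1CF`, a dimethoxyboryl group sits on C7, at one end of the diene, and a fluoromethyl group sits on C5, the carbonyl carbon. C3 is a plain methylene end. O6 is bonded to C5 alone. C7-C5 forms and C3-O6 forms. That closes a ring of six atoms. C1-C4 rises to a double bond. C7-C1, C4-C3 and C5-O6 each drop to a single bond. The path runs through an endo transition state. The step drawn here, read from left to right, is a hetero-Diels-Alder reaction of a diene with a heterodienophile.

How hard should this be? The forecaster reasoned that a carbon-oxygen double bond would be a reluctant partner compared with an alkene. The forecaster thought the new carbon-oxygen bond would be the weaker of the two. The forecaster expected the fluoromethyl group to help somewhat, with its inductive pull making C5 more electrophilic. It reasoned that the boryl group should do little to raise the filled orbital of the diene. The forecaster judged the pairing to be only partly matched. For the overall energy change, the forecaster expected a clearly downhill step, with two pi bonds traded for two sigma bonds. The forecaster thought the carbonyl pi bond strong enough to make the gain smaller than for an all-carbon cycloaddition. It expected the boryl group to lose its conjugation with the diene once C7 became saturated.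

Now I need energies. What follows is electronic energy at ωB97M-V/def2-TZVP on geometries from B3LYP-D3(BJ)/def2-SVP in the gas phase, with each barrier counted from the separated molecules, wherever nothing else is named. The calculation puts the saddle point at a barrier of 21.8 kcal/mol above the separated molecules, in electronic energy at ωB97M-V/def2-TZVP//B3LYP-D3(BJ)/def2-SVP in the gas phase. The blind forecast of 24.0 kcal/mol for the barrier in electronic energy above the separated molecules at ωB97M-V/def2-TZVP//B3LYP-D3(BJ)/def2-SVP in the gas phase was 2.2 kcal/mol too high.

Next I go through the kinds of energy. With zero-point energy I write down a barrier of 24.4 kcal/mol above the separated molecules, in electronic energy with zero-point energy at ωB97M-V/def2-TZVP//B3LYP-D3(BJ)/def2-SVP in the gas phase. Enthalpy brings me to a barrier of 23.1 kcal/mol above the separated molecules, in enthalpy at ωB97M-V/def2-TZVP//B3LYP-D3(BJ)/def2-SVP in the gas phase. Free energy comes next, as a barrier of 38.6 kcal/mol above the separated molecules, in free energy (harmonic, 1 atm) at ωB97M-V/def2-TZVP//B3LYP-D3(BJ)/def2-SVP in the gas phase.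

Grimme's treatment of low modes gives each vibration an entropy between that of a harmonic oscillator and that of a free rotor, closer to the rotor the softer the vibration, and it keeps zero-point energy and enthalpy harmonic. That treatment gives me a barrier of 38.8 kcal/mol above the separated molecules, in free energy (low modes after Grimme, 1 atm) at ωB97M-V/def2-TZVP//B3LYP-D3(BJ)/def2-SVP in the gas phase. The other standard state gives a barrier of 36.7 kcal/mol above the separated molecules, in free energy (harmonic, 1 M) at ωB97M-V/def2-TZVP//B3LYP-D3(BJ)/def2-SVP in the gas phase. With both choices made, I arrive at a barrier of 36.9 kcal/mol above the separated molecules, in free energy (low modes after Grimme, 1 M) at ωB97M-V/def2-TZVP//B3LYP-D3(BJ)/def2-SVP in the gas phase.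

Now I keep the structures and swap the method. Level after level on the same structures (the saddle point and the minima on both sides, from B3LYP-D3(BJ)/def2-SVP), the barrier in electronic energy above the separated molecules in the gas phase reads 14.5 kcal/mol at B3LYP-D3(BJ)/def2-SVP, 23.7 kcal/mol at B3LYP/6-31G(d), 20.8 kcal/mol at B3LYP-D3(BJ)/def2-TZVP, 18.4 kcal/mol at ωB97X-D/def2-SVP and 21.8 kcal/mol at ωB97M-V/def2-TZVP. I take the shifts one at a time. For the first of the three, set against B3LYP-D3(BJ)/def2-SVP, B3LYP/6-31G(d)//B3LYP-D3(BJ)/def2-SVP raises the barrier, counted from the separated molecules, by 9.2 kcal/mol; both barriers are in electronic energy in the gas phase. For the second, set against B3LYP-D3(BJ)/def2-SVP, B3LYP-D3(BJ)/def2-TZVP//B3LYP-D3(BJ)/def2-SVP raises the barrier, counted from the separated molecules, by 6.3 kcal/mol; both barriers are in electronic energy in the gas phase. For the third, set against B3LYP-D3(BJ)/def2-SVP, ωB97X-D/def2-SVP//B3LYP-D3(BJ)/def2-SVP raises the barrier, counted from the separated molecules, by 3.9 kcal/mol; both barriers are in electronic energy in the gas phase.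

Where does the step lead? The path delivers a reaction energy of -22.5 kcal/mol between the minima at the two ends of the path, in electronic energy at ωB97M-V/def2-TZVP//B3LYP-D3(BJ)/def2-SVP in the gas phase. The geometry's own method gives a reaction energy of -20.4 kcal/mol between the minima at the two ends of the path, in electronic energy at B3LYP-D3(BJ)/def2-SVP in the gas phase. I also note a reaction energy of -26.0 kcal/mol between the separate, relaxed molecules of the two sides, in electronic energy at ωB97M-V/def2-TZVP//B3LYP-D3(BJ)/def2-SVP in the gas phase. The blind forecast of -17.0 kcal/mol for the reaction energy in electronic energy between the separate, relaxed molecules of the two sides at ωB97M-V/def2-TZVP//B3LYP-D3(BJ)/def2-SVP in the gas phase was 9.0 kcal/mol too high.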